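The bonds that have to be made and broken are named by the atom labels in `C#C/[C:5](=[N:1]/[CH3:3])[N:8](C)C>>C#C[C:5]#[N:1].C[N:8](C)[CH3:3]`. The steps of one class all share one pattern of changing bonds between the same elements; in this step a carbon-nitrogen bond forms, two carbon-nitrogen bonds break and a carbon-nitrogen double bond becomes a triple bond; the members are steps that start from one molecule, taken from a public data set and computed anew. Membership goes by the changing bonds and by which of them share an atom, not by what else the molecule bears; the largest member has 9 non-hydrogen atoms. The reactant `C#C/[C:5](=[N:1]/[CH3:3])[N:8](C)C` is an amidine. Its central carbon, C5, carries an ethynyl group, a double bond to N1 and a single bond to N8. N1 carries one methyl group, whose carbon is C3, and N8 carries two methyl groups whose carbons bear no label. N1 has two neighbours, C5 and C3, and N8 has three, C5 and the carbons of its methyl groups. Neither nitrogen carries a charge as drawn, and no ring stands in the reactant or in either product. C3-N1 breaks, and the methyl group at C3 parts from N1. N8-C5 breaks, and the dimethylamino group parts from C5. At the saddle point the reacting atoms C3, N1, C5 and N8 form a ring of four atoms. C3-N8 forms and gives N8 a third methyl group in the trimethylamine `CN(C)C`. C5-N1 rises to a triple bond in `C#C[C:5]#[N:1]`, where C5 bears the ethynyl group and a nitrogen, N1, that carries no substituent at all. Geometries from B3LYP-D3(BJ)/def2-SVP; on them electronic energies in the gas phase, barriers from the minimum at the reactant end of the path. This step's barrier is 80.6 kcal/mol at B3LYP-D3(BJ)/def2-SVP and 82.3 kcal/mol at ωB97M-V/def2-TZVP: it moves by +1.7 kcal/mol. That move has a median of -2.5 kcal/mol in its class (36 steps computed alike) and runs from -4.3 kcal/mol to +1.8 kcal/mol in eight of ten: this step lies inside that span. A median move of -2.5 kcal/mol is less than the scatter around it: the allowance counts for more than the median; take the barrier at B3LYP-D3(BJ)/def2-SVP of a next step computed alike and add the median of its class; the barrier at ωB97M-V/def2-TZVP should lie within 4.3 kcal/mol of that: in the class itself that held for eight of ten or more of the steps. Left as it stands, this step's 80.6 kcal/mol at B3LYP-D3(BJ)/def2-SVP lies 1.7 kcal/mol from its barrier at ωB97M-V/def2-TZVP; with the median added the sum reads 78.1 kcal/mol and misses by 4.2 kcal/mol: within the allowance; on this step the median added makes the miss larger, not smaller. This step is one of the 36 steps counted.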